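The problem as it is set concerns the fragmentation `C[NH:1][N:5](C)[CH:2]=O>>C/[N:1]=[N:5]/C.O=[CH2:2]`, in which the reactant `C[NH:1][N:5](C)[CH:2]=O` gives `C/[N:1]=[N:5]/C` and `[CH2:2]=O`. How high is the barrier above the reactant, and what are the distances C2-H1, N1-H1 and N5-C2 at the transition state? The energies are electronic energies at B3LYP-D3/TZVP in the gas phase, each side as the set optimised it, each molecule on its own: the energies and the saddle point come from the RGD1 data set, which assigned the saddle point to this reaction with a trained classifier and reports no path followed from it at a DFT level. Ours are the bond orders (Wiberg, IAO basis) and the IAO charges, at B3LYP-D3(BJ)/def2-SVP on the set's geometries.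

The solution begins with the drawn structures. In the reactant H1 sits on N1, and the formyl carbon C2 is bonded to the neighbouring nitrogen N5. In the products the former H1 is bonded to C2, and the two nitrogens share a double bond. Hence C2-H1 forms, while N1-H1 breaks and N5-C2 breaks. The reacting atoms N1, N5, C2 and H1 make up a ring of four atoms at the transition state.

The forecaster reasoned that the carbonyl group ties N5 to C2 beyond a plain single bond, so that parting them should be costly. It reasoned that H1 would arrive with hydride-like character at a carbon unready to take it. A ring of four atoms was expected to force badly bent angles at the transferring hydrogen. The forecaster expected a high barrier, and it thought the gain of the nitrogen-nitrogen double bond would soften it somewhat. The forecaster pictured N5-C2 as stretched beyond a single bond at the saddle point, and it pictured C2-H1 as still long.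

The height of the saddle point is the opening question of the solution, and the calculation gives a barrier above the reactant that comes to 90.4 kcal/mol. On that energy, the blind forecast of 52.0 kcal/mol for the barrier lies 38.4 kcal/mol under the calculated value. The balance between the two sides comes out as a reaction energy of 34.7 kcal/mol. For the back reaction there is a reverse barrier of 55.7 kcal/mol above the separate products.

The geometry is the remaining question. The optimised saddle point shows 1.26 Å for C2-H1 and 1.62 Å for N1-H1 and 1.63 Å for N5-C2 at the transition state. For the new bond to hydrogen, the forecast of 1.45 Å for C2-H1 is 0.19 Å longer than the calculated value. The forecast of 1.90 Å for N5-C2 is 0.27 Å longer than the calculated value. The bond orders tell how far each bond has changed in this one picture: C2-H1 has made 64% of its change in bond order, N1-H1 has made 73% of its change in bond order, and N5-C2 has made 44% of its change in bond order. As to the position of the saddle point between the two sides, this is a late transition state.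

In short: a barrier of 90.4 kcal/mol above the reactant at B3LYP-D3/TZVP; C2-H1 at 1.26 Å and N1-H1 at 1.62 Å and N5-C2 at 1.63 Å at the transition state.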